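Start with what sits where in `C[SiH:6](C)[O:2]/[CH:1]=[CH:9]\[C:8](c1ccncc1)=[O:3]>>C[SiH:6](C)[O:3]/[C:8](c1ccncc1)=[CH:9]\[CH:1]=[O:2]`. Si6 carries one hydrogen and two methyl groups and is bonded to O2. O2 sits on C1, a carbon that bears one hydrogen and is joined to C9 by a double bond. C9 also bears one hydrogen and links C1 to C8. C8 is a ketone carbon: it has its double bond to O3, and it carries a pyridine ring, attached through the ring carbon opposite the nitrogen. The reactant is therefore a silyl ether of an enol at one end and a ketone at the other, with three carbons between the two oxygens.

Now the other side of the arrow. Si6 sits on O3, and O3 is singly bonded to C8, which still carries the pyridine ring. C8 has a double bond to C9, and C1, with its hydrogen, has a double bond to O2, making that end an aldehyde. The silyl group has changed oxygens, and the silyl ether end has passed from the carbon with a hydrogen to the carbon with the ring.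

What has to change to get there? O3-Si6 forms and O2-Si6 breaks. C8-C9 rises to a double bond and C1-O2 rises to a double bond, while O3-C8 drops to a single bond and C9-C1 drops to a single bond. All six changes belong to the same step, and one saddle point lies between the two structures. How high is it?

Energies are electronic, at B3LYP-D3(BJ)/def2-SVP; the barrier is counted from the minimum at the reactant end of the path; each number in a solvent rests on single points at the gas-phase geometries and is set against the gas phase; 0.5 kcal/mol or less counts as about the same. For this silyl shift from O2 to O3 the calculation finds a barrier of 7.8 kcal/mol in the gas phase. The conductor-like model lowers the barrier by 0.5 kcal/mol in acetonitrile and lowers it by 0.2 kcal/mol in toluene: both count as about the same as in the gas phase. Si6 keeps its hydrogen and both methyl groups on both sides of the arrow. SMD lowers the barrier by 0.7 kcal/mol in acetonitrile and lowers it by 0.2 kcal/mol in toluene: the second counts as about the same as in the gas phase. For each solvent the two continuum models, the conductor-like one and SMD, give barriers within 0.5 kcal/mol of each other. By charge is meant the IAO charge. The labelled atoms are the two oxygens O2 and O3, the three chain carbons C1, C9 and C8, and the silicon Si6; at them O3-Si6 forms, O2-Si6 breaks, C8-C9 and C1-O2 rise to double bonds, and O3-C8 and C9-C1 drop to single bonds. The labelled atoms bear about as much charge, whatever its sign, at the transition state as at the reactant end of the path. In every 100 steps computed alike whose labelled atoms bear about as much charge, signs aside, at the transition state, acetonitrile in the conductor-like model lowers the barrier in 46, raises it in 18 and leaves it about the same in 36: this step belongs to the 36 with about the same barrier; in SMD acetonitrile lowers this step's barrier.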